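Which groups sit on the reacting atoms of `C[Si](C)(C)[C:6]([CH2:9][SiH:3](C)C)=[O:7]>>C[Si](C)(C)[C:6](=[CH2:9])[O:7][SiH:3](C)C`? C6 is a carbonyl carbon, double-bonded to O7, and it bears a trimethylsilyl group and the methylene carbon C9. Si3 is bonded to C9 and carries two methyl groups and one hydrogen.

The step drawn here, read from left to right, is a 1,3-shift of a silyl group from carbon to oxygen.

What is the molecule on the left? In `C[SiH:3](C)[CH2:9][C:6](=[O:7])[Si](C)(C)C`, the atoms Si3, C9, C6 and O7 stand in that sequence along an open chain, with the carbonyl oxygen O7 at its end. The molecule holds two silicon atoms, and Si3 is the one that bears a hydrogen.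

What is the molecule on the right? In `[CH2:9]=[C:6]([O:7][SiH:3](C)C)[Si](C)(C)C`, C6 and C9 share a carbon-carbon double bond, with C9 as a methylene end. C6 bears the trimethylsilyl group and O7. The sequence along the chain now reads C9, C6, O7, Si3, and O7 stands between a carbon and a silicon.

Which bonds are new and which are gone? Si3-O7 forms, and this new bond joins silicon to oxygen. Si3-C9 breaks, which leaves C9 with no bond to silicon. C6-O7 drops to a single bond. C9-C6 rises to a double bond.

Electronic energies in the gas phase are used throughout; one set of geometries, optimised at B3LYP-D3(BJ)/def2-SVP, serves both levels; by reaction energy is meant the difference between the reactant and the product, each at its lowest located minimum.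

This step's reaction energy is -11.3 kcal/mol at B3LYP-D3(BJ)/def2-SVP and -13.8 kcal/mol at ωB97M-V/def2-TZVP: a shift of -2.5 kcal/mol.

Within the class, over 203 counted steps, shifts run from -2.6 kcal/mol to -0.4 kcal/mol in eight cases of ten, with a median of -1.8 kcal/mol; this step is among those counted and lies inside that span.

As to a further step of the class, the class's rule gives that step's reaction energy at ωB97M-V/def2-TZVP as the one at B3LYP-D3(BJ)/def2-SVP less 1.8 kcal/mol, usually to within 1.4 kcal/mol, as far as that span reaches from the median; the margin tells how well the one level can stand in for the other in this class, not how accurate either is.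

Applied to this step, the rule turns -11.3 kcal/mol into -13.1 kcal/mol (less 1.8 kcal/mol), where ωB97M-V/def2-TZVP gives -13.8 kcal/mol, a gap of 0.7 kcal/mol, inside the margin.

How often such an estimate holds was counted on some computed cases of the class; for further cases it may hold less often.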